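The forecaster could see the structures, the bonds that change, the level and the medium. It saw no number from the calculation. The step on the page is `C[C:4](C)=[N+:6]=[N-:9].CCCC[C:5]#[CH:7]>>CCCC[C:5]1=[CH:7][N:9]=[N:6][C:4]1(C)C`. The step drawn here, read from left to right, is a 1,3-dipolar cycloaddition of a diazo compound to an alkyne. Partner A is `C[C:4](C)=[N+:6]=[N-:9]`, which bears C4, N6 and N9, and partner B is `[CH:7]#[C:5]CCCC`, which bears C5 and C7.

Read the drawing as a chemist would. In partner A, C4 carries two methyl groups and is double-bonded to N6. N6 has the positive formal charge, and the terminal N9 has the negative one. In partner B, C5 carries the butyl chain and is triple-bonded to C7, the terminal carbon with its hydrogen. Two bonds form: C4-C5 and N9-C7. C4-N6 drops to a single bond, and C5-C7 drops to a double bond. The product as drawn holds a five-membered ring, with both methyl groups on one saturated ring carbon.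

The forecaster started from the substituents. It reasoned that the dimethyl carbon C4 would pair more naturally with the terminal carbon C7. The drawn pairing sends C4 to the butyl-bearing C5, and the forecaster expected this to carry a penalty. That penalty should come on top of the barrier of a plain alkyne meeting a simple diazo compound. The forecaster thought that the poorer pairing would keep the two forming bonds similar in length. It reasoned that N9-C7 could not run far ahead. It expected C4-C5 to be slightly the longer, because the methyl groups and the butyl chain would meet at that contact. The forecaster argued that the step should be strongly exothermic, since two pi bonds would become two sigma bonds and a ring. It concluded that the transition state should be early, with long forming bonds.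

On to the climb: energies are given in electronic energy at ωB97X-D/def2-TZVP//B3LYP-D3(BJ)/def2-SVP in the gas phase and a barrier is counted from the separated molecules, unless something else is named. On the geometries optimised at B3LYP-D3(BJ)/def2-SVP, the saddle point's and those of the minima on both sides, the barrier in electronic energy above the separated molecules in the gas phase comes to 11.6 kcal/mol at B3LYP-D3(BJ)/def2-SVP, 17.4 kcal/mol at B3LYP/6-31G(d), 10.3 kcal/mol at B3LYP-D3(BJ)/6-31G(d), 14.3 kcal/mol at ωB97X-D/def2-SVP and 16.3 kcal/mol at ωB97X-D/def2-TZVP. The blind forecast of 22.0 kcal/mol for the barrier in electronic energy above the separated molecules at ωB97X-D/def2-TZVP//B3LYP-D3(BJ)/def2-SVP in the gas phase came out 5.7 kcal/mol too high. Across the step as a whole the calculation gives a -58.0 kcal/mol reaction energy between the separate, relaxed molecules of the two sides, in electronic energy at ωB97X-D/def2-TZVP//B3LYP-D3(BJ)/def2-SVP in the gas phase.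

Now the geometry of the saddle point. The optimised structure has C4-C5 at 2.31 Å at the transition state. The forecast of 2.32 Å for C4-C5 came out 0.01 Å too long, which counts as a hit. On the nitrogen side the same structure has N9-C7 at 2.28 Å. The forecast of 2.27 Å for N9-C7 came out 0.01 Å too short, which counts as a hit. For scale, take C4-C5 at 1.51 Å at the product end of the path and N9-C7 at 1.43 Å.

What about the electrons? Charges are IAO charges and bond orders are Wiberg bond orders in the IAO basis, at B3LYP-D3(BJ)/def2-SVP. In the flow of charge, partner A has given up 0.10 e of charge at the transition state, and partner B has taken up 0.10 e of charge at the transition state. The diazo carbon carries -0.07 e on C4 at the reactant end of the path and 0.03 e on C4 at the transition state. The terminal nitrogen carries -0.18 e on N9 at the reactant end of the path and -0.11 e on N9 at the transition state.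

Last comes the look of the transition state. Along the path the bonds change in one stage. Set side by side, the bond order of C4-C5 at the transition state, 0.27, and that of N9-C7, 0.27, are about the same. The old bonds show a C4-N6 bond order of 1.28 at the transition state, a C5-C7 bond order of 2.57 and an N6-N9 bond order of 2.27. C4-C5 stands at 27% of its change in bond order, and N9-C7 stands at 24% of its change in bond order. On average the two forming bonds stand at 26% of their change in bond order, with a synchronicity of 0.93 at the transition state. The blind forecast that the transition state would be early holds: the transition state is early.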